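Frontier orbital energies open this case, and they belong to two molecules: partner A is `Clc1ccc(-[c:5]2nc[cH:4][n:6][n:2]2)cc1`, which bears N2, C4, C5 and N6, and partner B is `[CH:8]#[C:3]c1cccs1`, which bears C3 and C8. For partner A the calculation places the HOMO of partner A at -6.5 eV at B3LYP-D3(BJ)/def2-SVP and the LUMO of partner A at -2.3 eV at B3LYP-D3(BJ)/def2-SVP. Partner B has the HOMO of partner B at -6.3 eV at B3LYP-D3(BJ)/def2-SVP and the LUMO of partner B at -1.3 eV at B3LYP-D3(BJ)/def2-SVP. Which pairing of a filled with an empty orbital lies closer in energy? The gap from the HOMO of partner A to the LUMO of partner B at B3LYP-D3(BJ)/def2-SVP, 5.3 eV, is larger than the gap from the HOMO of partner B to the LUMO of partner A at B3LYP-D3(BJ)/def2-SVP, 4.0 eV.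

What reaction do these two molecules enter? The step as drawn is `Clc1ccc(-[c:5]2nc[cH:4][n:6][n:2]2)cc1.c1csc([C:3]#[CH:8])c1>>Clc1ccc(-[c:5]2nc[cH:4][c:3](-c3cccs3)[cH:8]2)cc1.[N:6]#[N:2]`. As drawn, from left to right, this step is a Diels-Alder reaction of a triazine or pyridazine with an alkyne in which dinitrogen leaves in the same kinetic step. From the saddle point the path followed at this level leads down to the aromatic ring and dinitrogen and passes the bicyclic adduct's geometry without stopping at a minimum.

Read from the drawing, partner A is a six-membered ring with three nitrogen atoms, and partner B is a terminal alkyne. C5 bears the chlorophenyl group and C4 a hydrogen, while C3 bears the thiophene ring and C8 a hydrogen. C5-C8 and C4-C3 form, C5-N2 and N6-C4 break, and N2 and N6 depart as dinitrogen. Each new bond thus joins one carbon that carries a group to one that carries a hydrogen. Do the new bonds grow in step? Do the ring bonds give way while they grow? Which partner supplies electrons, how high is the climb, and where does the step end?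

Which new bond is shorter at the saddle point? C5-C8 at the transition state, 2.10 Å, is shorter than C4-C3, 2.19 Å. For the ring bonds that break, C5-N2 at the transition state, 1.40 Å, and N6-C4, 1.38 Å, are about the same. Partner A enters with C5-N2 measuring 1.34 Å at the reactant end of the path and N6-C4 measuring 1.33 Å.

Bond orders are Wiberg bond orders in the IAO basis and charges are IAO charges, at B3LYP-D3(BJ)/def2-SVP. How far has each bond come? Of the new bonds, C5-C8 has covered 28% of the way to its product bond order at the transition state and C4-C3 has covered 24% of the way to its product bond order. At the transition state, C5-C8 and C4-C3 are about equally far along, and along the path C5-C8 and C4-C3 change together. For the ring bonds, C5-N2 has covered 16% of the way to its product bond order at the transition state, and N6-C4 has covered 15% of the way to its product bond order. Along the path C5-C8 changes before C5-N2, and along the path C5-C8 changes before N6-C4. Where does the saddle point lie between the two ends? On average the four forming and breaking bonds stand at 21% of their change in bond order at the transition state, and the saddle point is early. The path runs in two stages through a single transition state, with no minimum between them. Which partner gives electrons on the way there? Partner B has given up 0.06 e of charge at the transition state, and partner A has taken up 0.06 e of charge at the transition state.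

How high is the climb to this point? Here the level is ωB97M-V/def2-TZVP//B3LYP-D3(BJ)/def2-SVP in the gas phase, energies are told in electronic energy and a barrier is measured from the complex of the two partners, save where something else is named. The calculation gives a barrier that comes to 29.2 kcal/mol above the complex of the two partners, in electronic energy at ωB97M-V/def2-TZVP//B3LYP-D3(BJ)/def2-SVP in the gas phase. The step ends with a reaction energy that comes to -96.5 kcal/mol between the minima at the two ends of the path, in electronic energy at ωB97M-V/def2-TZVP//B3LYP-D3(BJ)/def2-SVP in the gas phase.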